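The forecaster in this case had the structures, the bonds that change, the level, the medium and the question. It had no number from the calculation, and so it could not see how far any bond would stand at the saddle point or how high that point would lie.

The step as drawn is `C[CH:7]=[N+:3]=[N-:2].CC(C)[C:5]1=[CH:9]CCC1>>CC(C)[C@@:5]12CCC[C@@H:9]1[N:2]=[N:3][C@@H:7]2C`.

The step drawn here, read from left to right, is a 1,3-dipolar cycloaddition of a diazo compound to an alkene.

Partner A is `C[CH:7]=[N+:3]=[N-:2]`, which bears N2, N3 and C7, and partner B is `CC(C)[C:5]1=[CH:9]CCC1`, which bears C5 and C9.

The structures can be read directly. In partner A, C7 carries a methyl group and a hydrogen and is joined to N3, which is joined to the terminal N2. Partner B is a five-membered carbocycle with a ring double bond between C5, which bears the isopropyl group, and C9, which bears a hydrogen. Two bonds form, C7-C5 and N2-C9. C7-N3 drops to a single bond, and C5-C9 drops to a single bond. The product holds a new five-membered ring of C5, C9, N2, N3 and C7, with a double bond between the two nitrogens, and this ring is fused to the carbocycle. C5 ends up bonded to four carbons.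

The forecaster reasoned that an alkene without an activating group would offer a poor frontier orbital match. It expected a quaternary centre to be built at C5 in the transition state, with the methyl group on C7 adding trouble at that forming bond. The forecaster judged this regiochemistry to be the harder one. The forecaster concluded that these points would raise the barrier. Trouble at C5 should push the C7-C5 distance outward, while the nitrogen should reach its secondary carbon with ease. The two forming bonds were expected to end up at nearly the same length, with C7-C5 very slightly shorter. The transition state was expected to be central because the partners should still be loosely bonded while the alkene pyramidalized and the dipole bent.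

The calculation locates a saddle point with a single imaginary frequency of 432i cm-1, and the path has a single stage. At this structure the reacting atoms form a ring of five atoms. The optimised geometry has C7-C5 measuring 2.33 Å at the transition state. On this bond, the forecast of 2.28 Å for C7-C5 is 0.05 Å shorter than the calculated value and counts as a hit. At the nitrogen terminus the same structure has N2-C9 measuring 2.24 Å. The forecast of 2.33 Å for N2-C9 is 0.09 Å longer than the calculated value and counts as a hit. The guess that C7-C5 would be the shorter of the two forming bonds, however, does not hold. In the product, the computed structure has C7-C5 measuring 1.56 Å at the product end of the path and N2-C9 measuring 1.48 Å.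

How far have the bonds come at the saddle point? Bond orders are Wiberg bond orders in the IAO basis and charges are IAO charges, at B3LYP-D3(BJ)/def2-SVP. The bond order of C7-C5 at the transition state, 0.32, and that of N2-C9, 0.30, are about the same. The bonds of the partners themselves show a bond order of 1.28 for C7-N3 at the transition state, a bond order of 1.53 for C5-C9 and a bond order of 2.26 for N3-N2. C7-C5 stands at 33% of its change in bond order, and N2-C9 stands at 31% of its change in bond order. On average the two forming bonds stand at 32% of their change in bond order. As for the character of the saddle point, the blind forecast that the transition state would be central does not hold: this is an early transition state. At the transition state, C7-C5 and N2-C9 are about equally far along, with a synchronicity of 0.97 at the transition state. Along the path C7-C5 and N2-C9 change together. In the imaginary mode itself, C7-C5 makes up 57% of the stretching of the two forming bonds in the imaginary mode, and N2-C9 makes up 43% of the stretching of the two forming bonds in the imaginary mode.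

Energies now enter the account, and unless the sentence names something else, read every energy as electronic energy at ωB97M-V/def2-TZVP on geometries from B3LYP-D3(BJ)/def2-SVP in the gas phase and every barrier as measured from the separated molecules. The energy paid for reshaping comes next, partner by partner. The electronic distortion energy of partner B at B3LYP-D3(BJ)/def2-SVP in the gas phase, 10.2 kcal/mol, is smaller than that of partner A, 19.0 kcal/mol. Against these costs stands an electronic interaction energy of -16.1 kcal/mol between the two distorted partners at the transition state at B3LYP-D3(BJ)/def2-SVP in the gas phase. The 19.0 kcal/mol of electronic energy to distort partner A, the 10.2 kcal/mol of electronic energy to distort partner B and the electronic interaction energy of -16.1 kcal/mol between them add up to the barrier of 13.1 kcal/mol in electronic energy above the separated molecules at B3LYP-D3(BJ)/def2-SVP in the gas phase. Over the whole step the calculation has a reaction energy that comes to -41.1 kcal/mol between the separate, relaxed molecules of the two sides, in electronic energy at ωB97M-V/def2-TZVP//B3LYP-D3(BJ)/def2-SVP in the gas phase.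

How high does the saddle point itself lie across the methods? Keeping the structures of the saddle point and of the minima on both sides as B3LYP-D3(BJ)/def2-SVP gave them, the barrier in electronic energy above the separated molecules in the gas phase is 13.1 kcal/mol at B3LYP-D3(BJ)/def2-SVP, 22.4 kcal/mol at B3LYP/6-31G(d), 18.6 kcal/mol at M06-2X/def2-TZVP, 13.0 kcal/mol at PBE0-D3(BJ)/def2-SVP and 16.9 kcal/mol at ωB97M-V/def2-TZVP. The blind forecast of 23.0 kcal/mol for the barrier in electronic energy above the separated molecules at ωB97M-V/def2-TZVP//B3LYP-D3(BJ)/def2-SVP in the gas phase lies 6.1 kcal/mol over the calculated value.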